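`O=[S:2]1(=O)[CH2:9][C:8](C(F)F)=[CH:1][C@@H:5]1c1ccccc1>>O=[S:2]=O.FC(F)[C:8](=[CH2:9])/[CH:1]=[CH:5]/c1ccccc1`

`O=[S:2]1(=O)[CH2:9][C:8](c2ccco2)=[CH:1][C@H:5]1c1ccccc1>>O=[S:2]=O.c1ccc(/[CH:5]=[CH:1]/[C:8](c2ccco2)=[CH2:9])cc1`

The two reactions shown share their class: either one, taken from left to right as drawn, is a cheletropic loss of sulfur dioxide from a 3-sulfolene to a diene.

The single change between the two structures is the group on C8: a difluoromethyl group in the difluoromethyl member, a 2-furyl ring in the 2-furyl member. The left-hand side of each reaction is one molecule built on a five-membered ring of one sulfur and four carbons. In that ring S2, which carries two oxygens, is bonded to the methylene carbon C9 and to C5, the carbon that bears the phenyl ring, while C8 and C1 are joined by the ring's double bond. The right-hand side of each reaction is two molecules: sulfur dioxide, made up of S2 and its two oxygens, and an open-chain diene that holds the carbons C9, C8, C1 and C5. In both reactions C9-S2 and C5-S2 are lost. Among the carbons, C9-C8 rises to a double bond, C1-C5 rises to a double bond, and C8-C1 drops to a single bond. The changed group therefore sits directly on an atom whose bonds change. On the left-hand side C8 is a ring carbon, with C9 standing between it and S2. On the right-hand side C8 is an inner carbon of the diene, bonded to the terminal carbon C9 and to C1, and the group is still attached there.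

Lower means further towards the negative; at 1.0 kcal/mol or less apart, two reaction energies are too close to call; the level B3LYP-D3(BJ)/def2-SVP and the gas phase are common to the four reaction energies; the same structures, optimised at B3LYP-D3(BJ)/def2-SVP, are used for both kinds of energy, and the harmonic frequencies come from that level; for both members the reaction energy is taken between the separate, relaxed molecules of the two sides, right-hand side less left-hand side; free energy is meant at 298.15 K, with each molecule as an ideal gas at 1 atm; one molecule ends as two in both reactions: translation and rotation are gained at the cost of vibration, a gain of entropy that the free energy counts and the electronic energy does not.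

Taken in electronic energy, the reaction energy is 5.0 kcal/mol in the difluoromethyl member's case and 9.0 kcal/mol in the 2-furyl member's; the two differ by 4.0 kcal/mol, with the difluoromethyl member the lower.

For the reaction energy in free energy the calculation returns -11.3 kcal/mol for the difluoromethyl member and -7.3 kcal/mol for the 2-furyl member; the difference comes to 4.0 kcal/mol, and the lower value belongs to the difluoromethyl member.

Run the 2-furyl member's reaction forwards and the difluoromethyl member's backwards, on paper: the energy of that exchange is the 2-furyl member's reaction energy less the difluoromethyl member's.

The difluoromethyl member's reaction energy shifts by -16.3 kcal/mol between electronic energy and free energy; the 2-furyl member's shifts by -16.3 kcal/mol: the difference stays at +4.0 kcal/mol, the same to the tenth.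

The count for this class covers 365 pairs built from 285 reactions: 0.4 kcal/mol is the median size of a difference's change, 16.4 kcal/mol that of a reaction energy's shift; in eight pairs out of ten the change is 0.8 kcal/mol or less; ranking is possible in electronic energy for 269 pairs: in free energy the ranking comes out the same in 248, opposite in none, too close to call in 21; this pair was itself counted.

Looking ahead to the next pair of this class, the difference in electronic energy serves as the estimate in free energy, to within 0.8 kcal/mol eight times out of ten; in 248 of the 269 ranked pairs the lower member stays the same; single reaction energies are shifted at least twice as much, 16.4 kcal/mol against 0.4 kcal/mol in the median; the counts compare one setting with the other and give no verdict on the harmonic treatment.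

The rule holds exactly here: the difference is the same to the tenth at both settings; the ranking is the same both times: the difluoromethyl member lies lower in electronic energy and in free energy.

How often such an estimate holds was counted on some computed cases of the class; for further cases it may hold less often.

B3LYP-D3(BJ)/def2-SVP puts the electronic reaction energies too low: on the same geometries ωB97M-V/def2-TZVP gives +14.4 kcal/mol for the difluoromethyl member and +17.7 kcal/mol for the 2-furyl member.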